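Let us begin with what our forecaster could see, and what it could not: it had the two structures, the bonds that change, the level, the medium and the questions, and it had no number from the calculation. We put on the board what it saw. The step is `C[C:9](=[CH2:6])[CH2:1][S@@:3](C)=[N:2]S(=O)(=O)CC#N>>C[C:9]([CH2:6][N:2](S(=O)(=O)CC#N)[S:3]C)=[CH2:1]`. As drawn, from left to right, this step is a [2,3] rearrangement of an allyl sulfilimine to an N-allyl sulfenamide.

We read the left side slowly. C1 is a methylene carbon joined to S3 and to C9. C9 carries a methyl group and a double bond to the methylene end C6. S3 carries a methyl group and a double bond to N2, and N2 carries a sulfonyl group with a cyanomethyl group on it. Now we read across to the right side. C1-S3 breaks and C6-N2 forms. C6-C9 and S3-N2 drop to single bonds and C9-C1 rises to a double bond. S3 stays on N2 and keeps its methyl group.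

How high should this climb be? The forecaster reasoned that the sulfonyl group would make N2 a poorer nucleophile, and that this would raise the barrier somewhat. The forecaster argued that the methyl group on C9 would stabilize developing positive character at the allyl terminus. It expected the polarized carbon-sulfur bond to be weak and easy to cleave. The forecaster inferred a figure for the barrier from the balance of these pushes.

Then come the distances at the saddle point. The forecaster expected C1-S3 to be stretched and C6-N2 to be still long. The forecaster expected the product to lie clearly below the reactant. It reasoned that this would pull the saddle toward the reactant. The forecaster argued that the extended breaking bond would count against that pull. The forecaster concluded that the transition state would be central.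

Now we turn to the calculation. The setting, unless another is named: electronic energy with zero-point energy, ωB97M-V/def2-TZVP//B3LYP-D3(BJ)/def2-SVP, the gas phase, with a barrier measured from the reactant at its lowest located minimum. For the climb we have a 21.9 kcal/mol barrier in electronic energy with zero-point energy above the reactant at its lowest located minimum at ωB97M-V/def2-TZVP//B3LYP-D3(BJ)/def2-SVP in the gas phase. The blind forecast of 21.0 kcal/mol for the barrier in electronic energy with zero-point energy above the reactant at its lowest located minimum at ωB97M-V/def2-TZVP//B3LYP-D3(BJ)/def2-SVP in the gas phase was 0.9 kcal/mol too low, which counts as a hit. For the step as a whole we write down a reaction energy that comes to -13.4 kcal/mol in electronic energy with zero-point energy between the reactant and the product, each at its lowest located minimum at ωB97M-V/def2-TZVP//B3LYP-D3(BJ)/def2-SVP in the gas phase.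

Next we take the geometry, bond by bond. The carbon-sulfur bond stands at C1-S3 measuring 1.88 Å at the reactant end of the path, and then we find C1-S3 measuring 2.45 Å at the transition state. The forecast of 2.40 Å for C1-S3 was 0.05 Å too short, which counts as a hit. For the new bond the optimised structures have C6-N2 measuring 1.48 Å at the product end of the path and C6-N2 measuring 2.36 Å at the transition state. The forecast of 2.10 Å for C6-N2 was 0.26 Å too short.

One more convention goes on the board. Bond orders are Wiberg bond orders in the IAO basis and charges are IAO charges, at B3LYP-D3(BJ)/def2-SVP. Looking at the transition state itself, we see a bond order of 0.24 for C6-N2 at the transition state and a bond order of 0.38 for C1-S3. Along the allyl carbons we see a bond order of 1.40 for C9-C1 and a bond order of 1.52 for C6-C9.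

Now we write the charges in pairs, one atom at a time. Sulfur carries a charge of 0.88 e on S3 at the reactant end of the path and a charge of 0.56 e on S3 at the transition state. Nitrogen carries a charge of -0.97 e on N2 at the reactant end of the path and a charge of -0.84 e on N2 at the transition state. On the allyl ends we have a charge of -0.36 e on C1 at the reactant end of the path and a charge of -0.26 e on C1 at the transition state. The other end has a charge of -0.27 e on C6 at the reactant end of the path and a charge of -0.21 e on C6 at the transition state.

How far has each bond come, and in what sequence? The path has a single stage. Along the path C1-S3 changes before C6-N2. C1-S3 has made 55% of its change in bond order at the transition state, and C6-N2 has made 25% of its change in bond order. The two forming and breaking bonds have made 40% of their change in bond order on average, and we note a synchronicity of 0.62 at the transition state. The blind forecast that the transition state would be central does not hold: this is an early transition state.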